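Exam question: starting from the structures in `C[C:4](C)=[O+:7][O-:1].Fc1cc(F)cc(CC[SH:3])c1>>C[C:4](C)([O:7][OH:1])[S:3]CCc1cc(F)cc(F)c1`, which bonds change, and how does the energy run along the path from the two partners to the product?

Two bonds have to form, C4-S3 and O1-H3, and one has to break, S3-H3. So H3 passes from S3 to O1, and S3 becomes bonded to C4. In the same step C4-O7 drops to a single bond. The carbonyl oxide `C[C:4](C)=[O+:7][O-:1]` holds C4 with two methyl groups and a double bond to O7, which carries a formal positive charge; O7 is bonded to O1, which carries a formal negative charge. The thiol `Fc1cc(F)cc(CC[SH:3])c1` carries S3 at the end of a two-carbon chain on a benzene ring with two fluorine atoms, and H3 is bonded to S3. The ring and its two fluorine atoms take part in none of these bond changes. The product `C[C:4](C)([O:7][OH:1])[S:3]CCc1cc(F)cc(F)c1` has C4 bonded to two methyl groups, S3 and O7, and O7 remains bonded to O1, which now bears the former H3. Both formal charges are gone.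

The step drawn here, read from left to right, is an addition of the S-H bond of a single thiol molecule across a carbonyl oxide, computed in the gas phase.

For the energies that come next, unless the sentence names something else, read every energy as electronic energy at B3LYP-D3(BJ)/def2-SVP in the gas phase and every barrier as measured from the complex of the two partners. Bond orders are Wiberg bond orders in the IAO basis.

The atoms to look at are S3, H3, O1 and C4. 2% into the stretch of the path in which the bonds change, the electronic energy at B3LYP-D3(BJ)/def2-SVP in the gas phase stands at 2.1 kcal/mol above the complex of the two partners; C4-S3 is 2.92 Å long (bond order 0.08), O1-H3 is 1.84 Å long (0.10), S3-H3 is 1.39 Å long (0.87).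

Where does the transition state lie? The transition state is reached at 27% of the stretch of the path in which the bonds change.

How high does it stand? The calculation gives a barrier of 3.6 kcal/mol above the complex of the two partners, in electronic energy at B3LYP-D3(BJ)/def2-SVP in the gas phase. Beside that figure stands a barrier of 5.6 kcal/mol above the complex of the two partners, in electronic energy at ωB97M-V/def2-TZVP//B3LYP-D3(BJ)/def2-SVP in the gas phase.

How far have the bonds come at that point? Judged by how far the bond changes have come at the transition state, 24% on average (under 40% early, over 60% late), the transition state is early; the per cent of the stretch says where it lies on the way, which is another measure.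

Which of the two bonds at H3, O1-H3 or S3-H3, has come further there? At the transition state, O1-H3 and S3-H3 are about equally far along.

And do these two bonds change together or one after the other? Along the path O1-H3 and S3-H3 change together.

Where along the stretch do O1-H3 and S3-H3 reach their midpoints? O1-H3 is half changed at 33% of the stretch of the path in which the bonds change, and S3-H3 is half changed at 34% of that stretch.

And C4-S3? C4-S3 is half changed at 39% of that stretch.

The path has a single stage.

The bonds to read once more are C4-S3, O1-H3 and S3-H3. 96% into the stretch of the path in which the bonds change, the electronic energy at B3LYP-D3(BJ)/def2-SVP in the gas phase stands at 25.2 kcal/mol below the complex of the two partners; C4-S3 is 2.02 Å long (bond order 0.86), O1-H3 is 0.99 Å long (0.78), S3-H3 is 2.25 Å long (0.08).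

The point at 96% of that stretch is not the path's end: its energy stands 4.9 kcal/mol above the minimum at the product end of the path. The calculation finds a -30.1 kcal/mol reaction energy between the minima at the two ends of the path, in electronic energy at B3LYP-D3(BJ)/def2-SVP in the gas phase.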